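`C[C:6](C)=[N+:7]=[N-:9].Brc1ccc(C[C:3]#[CH:5])cc1`

Start with the ring of five atoms in which the bonds change: C6, N7, N9, C5 and C3. Find them for yourself in the reaction as drawn: `C[C:6](C)=[N+:7]=[N-:9].Brc1ccc(C[C:3]#[CH:5])cc1>>C[C:6]1(C)[N:7]=[N:9][CH:5]=[C:3]1Cc1ccc(Br)cc1`. As drawn, from left to right, this step is a 1,3-dipolar cycloaddition of a diazo compound to an alkyne.

Read the left side with me. C6 carries two methyl groups and is double-bonded to N7, which is double-bonded to N9, the terminal nitrogen. N7 bears the formal positive charge and N9 the formal negative charge. In the other partner, C3 and C5 are the two carbons of the triple bond. C5 carries one hydrogen, and C3 carries a methylene group leading to a benzene ring with a bromine on it.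

Now look at the right side. Two bonds form, C6-C3 and N9-C5, and you can see that they close a ring. C6 keeps both methyl groups and C3 keeps its methylene group. C6-N7 drops to a single bond, and C3-C5 drops to a double bond. The formal charges on N7 and N9 are gone from the drawing.

That is what the structures tell you, and the rest of the way belongs to the calculation. Let us fix the terms for the walk along the path: unless something else is named, barriers are counted from the complex of the two partners and given in electronic energy, in the gas phase, at B3LYP-D3(BJ)/def2-SVP. For the bonds, by bond order is meant the Wiberg bond order in the IAO basis, by charge the IAO charge.

Take the two pairs of atoms that end up bonded, C6 with C3 and N9 with C5. How far apart do they stand near the start of the stretch? 1% of the way along the stretch of the path in which the bonds change, the electronic energy at B3LYP-D3(BJ)/def2-SVP in the gas phase lies 9.8 kcal/mol above the complex of the two partners; C6-C3 measures 2.71 Å (bond order 0.05), N9-C5 measures 2.58 Å (0.06). Along the path the bonds change in one stage.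

How high is the climb? The calculation finds a barrier that comes to 17.8 kcal/mol in electronic energy above the complex of the two partners at B3LYP-D3(BJ)/def2-SVP in the gas phase. Beside it stands a barrier that comes to 19.2 kcal/mol in electronic energy above the complex of the two partners at ωB97M-V/def2-TZVP//B3LYP-D3(BJ)/def2-SVP in the gas phase.

Where does the transition state lie? The transition state comes at 33% of the stretch of the path in which the bonds change. And would you call that early or late? Early or late is judged here by the bond orders: on average the two forming bonds have come 26% of their way at the transition state (early under 40%, late over 60%), which makes it early; the place on the way, in per cent of the stretch, is a second measure.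

Now return to C6 and C3, then to N9 and C5, and look at them at the top of the climb. What do you find there? 33% of the way along the stretch of the path in which the bonds change, the electronic energy at B3LYP-D3(BJ)/def2-SVP in the gas phase lies 17.8 kcal/mol above the complex of the two partners; C6-C3 measures 2.33 Å (bond order 0.27), N9-C5 measures 2.27 Å (0.27). The point at 33% of that stretch is not the path's end: its energy stands 67.1 kcal/mol above the minimum at the product end of the path. The step as a whole has a -49.3 kcal/mol reaction energy in electronic energy between the minima at the two ends of the path at B3LYP-D3(BJ)/def2-SVP in the gas phase.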